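`C[C:4](C)(C)[N@@H+:2](C)[O-:7]`

Two bonds are at stake here: C4-N2 breaks and C4-O7 forms. In the starting material `C[C:4](C)(C)[N@@H+:2](C)[O-:7]` the tert-butyl carbon C4 is attached to the positively charged nitrogen N2, which also carries a methyl group, a hydrogen and the negatively charged oxygen O7. In the product `C[C:4](C)(C)[O:7][NH:2]C` the same carbon is attached to O7, the nitrogen-oxygen bond is still there, and both formal charges are gone. The tert-butyl group has moved from one atom to its neighbour, and nothing else in the drawing has changed. All of this takes place in a single step.

As a bench chemist I read such a result with two questions. How high is the saddle point above the starting material? And how does that number differ when the same structures are evaluated at another level of theory? The saddle point and the minima on both sides of it were optimised at B3LYP-D3(BJ)/def2-SVP, and the other levels are single points on those structures.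

Before any energy is quoted, the convention: barriers are counted from the minimum at the reactant end of the path; unless something else is named they are given in electronic energy, in the gas phase, at B3LYP-D3(BJ)/def2-SVP.

The shifts come ahead of the absolute values. For the level that carries the same name apart from the dispersion term, in electronic energy in the gas phase, the change from B3LYP-D3(BJ)/def2-SVP to B3LYP/def2-SVP//B3LYP-D3(BJ)/def2-SVP lowers the barrier, counted from the minimum at the reactant end of the path, by 1.2 kcal/mol. For the remaining level, in electronic energy in the gas phase, the change from B3LYP-D3(BJ)/def2-SVP to ωB97M-V/def2-TZVP//B3LYP-D3(BJ)/def2-SVP raises the barrier, counted from the minimum at the reactant end of the path, by 2.1 kcal/mol.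

Now the barriers themselves, in the same order. At the level of the geometry, the migration of C4 has a barrier of 59.4 kcal/mol in electronic energy above the minimum at the reactant end of the path at B3LYP-D3(BJ)/def2-SVP in the gas phase. The next entry is a barrier of 58.2 kcal/mol in electronic energy above the minimum at the reactant end of the path at B3LYP/def2-SVP//B3LYP-D3(BJ)/def2-SVP in the gas phase. The third evaluation yields a barrier of 61.5 kcal/mol in electronic energy above the minimum at the reactant end of the path at ωB97M-V/def2-TZVP//B3LYP-D3(BJ)/def2-SVP in the gas phase.

What does the step return once C4 is bonded to O7? The geometry's own level gives a reaction energy in electronic energy between the minima at the two ends of the path at B3LYP-D3(BJ)/def2-SVP in the gas phase that comes to -17.7 kcal/mol. Beside it stands a reaction energy in electronic energy between the minima at the two ends of the path at B3LYP/def2-SVP//B3LYP-D3(BJ)/def2-SVP in the gas phase that comes to -20.0 kcal/mol. The last of the three evaluations has a reaction energy in electronic energy between the minima at the two ends of the path at ωB97M-V/def2-TZVP//B3LYP-D3(BJ)/def2-SVP in the gas phase that comes to -15.7 kcal/mol.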